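`COC(=O)[N-:7]/[N+:8](C)=[N:1]/C.C1C[CH:6]=[CH:2]O1`

I start with the one change. The group on N7 is methoxycarbonyl in `C/[N:1]=[N+:8](\C)[N-:7]C(=O)OC` and trifluoroacetyl in `C/[N:1]=[N+:8](\C)[N-:7]C(=O)C(F)(F)F`, and each structure meets the same partner, `[CH:6]1=[CH:2]OCC1`. N7 gains a bond in this step, N7-C6. The varied group therefore sits directly on a reacting atom. The other new bond, N1-C2, forms at the opposite end of the chain N7, N8, N1.

I have three questions. What does the swap do to the barrier? Does it touch N7-C6 alone, or N1-C2 as well? And where does the step end?

I fix the convention now: energies are given in electronic energy at ωB97M-V/def2-TZVP//B3LYP-D3(BJ)/def2-SVP in the gas phase, unless something else is named, and a barrier is counted from the separated molecules. Barrier next. From the methoxycarbonyl member to the trifluoroacetyl member the barrier in electronic energy above the separated molecules at ωB97M-V/def2-TZVP//B3LYP-D3(BJ)/def2-SVP in the gas phase goes up by 1.1 kcal/mol, from 10.6 kcal/mol to 11.7 kcal/mol. What about the level that made the geometries? The barrier in electronic energy above the separated molecules at B3LYP-D3(BJ)/def2-SVP in the gas phase for the methoxycarbonyl member, 2.5 kcal/mol, and that for the trifluoroacetyl member, 2.2 kcal/mol, are about the same.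

Now I open each transition state. The charges are IAO charges and the bond orders are of Wiberg's kind, in the IAO basis, at B3LYP-D3(BJ)/def2-SVP. The transition state is early in both members.

I go to the bond at the changed atom. N7-C6 at the transition state of the trifluoroacetyl member, 2.21 Å, is longer than that bond at the transition state of the methoxycarbonyl member, 2.17 Å. Next I look at the bond at the other end of the chain. N1-C2 at the transition state of the trifluoroacetyl member, 2.06 Å, is shorter than that bond at the transition state of the methoxycarbonyl member, 2.14 Å.

How do the two bonds stand within each member? N1-C2 at the transition state of the methoxycarbonyl member, 2.14 Å, and N7-C6, 2.17 Å, are about the same, and N1-C2 and N7-C6 are about equally far along at the transition state of the methoxycarbonyl member. I turn to the other member. N1-C2 at the transition state of the trifluoroacetyl member, 2.06 Å, is shorter than N7-C6, 2.21 Å.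

What charge sits on N1? The methoxycarbonyl member has a charge of -0.21 e on N1 at the transition state of the methoxycarbonyl member, and the trifluoroacetyl member has a charge of -0.19 e on N1 at the transition state of the trifluoroacetyl member. For the other reacting atoms, the two members are about the same in the charge on N7, the charge on C2 and the charge on C6, all at the transition state.

Now the end of the step. The product carries a new five-membered ring of N1, N8, N7, C6 and C2. The reaction energy in electronic energy between the separate, relaxed molecules of the two sides at ωB97M-V/def2-TZVP//B3LYP-D3(BJ)/def2-SVP in the gas phase for the methoxycarbonyl member, -50.0 kcal/mol, is lower than that for the trifluoroacetyl member, -47.6 kcal/mol.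

Does the length of N1-C2 at the transition state go along with the barrier here?

In this pair the lower barrier in electronic energy above the separated molecules at ωB97M-V/def2-TZVP//B3LYP-D3(BJ)/def2-SVP in the gas phase goes with the longer N1-C2 distance at the transition state.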